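`C[C:9](C#N)=[CH2:7].C[O:3][CH3:4]`

The bonds to be made and broken run among the labelled atoms C4, O3, C7 and C9 of `C[C:9](C#N)=[CH2:7].C[O:3][CH3:4]>>C[O:3][C:9](C)(C#N)[CH2:7][CH3:4]`. Sorted by what happens to the bonds, this step stands with steps that start from two molecules, from a public data set, recomputed alike, in which likewise a carbon-carbon bond forms, a carbon-oxygen bond forms, a carbon-oxygen bond breaks and a carbon-carbon double bond becomes a single bond. Of a structure only the changing bonds, and which of them have an atom in common, decide on membership; 10 non-hydrogen atoms is the largest member's size.

What are the two molecules? One is methacrylonitrile: C9 bears a methyl group and the cyano group, and a double bond joins it to C7, a methylene end with two hydrogens. The other is dimethyl ether: O3 bears two methyl groups, and the carbon of one of them is C4.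

Which bonds change, and between which atoms? C4-O3 breaks, and that methyl group leaves the oxygen. C4-C7 forms between this methyl carbon and the methylene end. O3-C9 forms between the oxygen and the carbon that bears the cyano group. C9-C7 drops to a single bond. At the saddle point the reacting atoms C4, O3, C9 and C7 form a ring of four atoms.

What is new in the product? C9 now bears a methoxy group through O3, and C7, a methylene group between C9 and C4, is part of an ethyl group.

The geometries come from B3LYP-D3(BJ)/def2-SVP; the barriers, electronic energies in the gas phase, count from the separated molecules.

86.5 kcal/mol at M06-2X/def2-TZVP, 83.2 kcal/mol at ωB97M-V/def2-TZVP: this step's barrier moves by -3.3 kcal/mol between the two. Among the 179 steps of its class computed alike the median move is -2.8 kcal/mol; between -4.1 kcal/mol and -1.7 kcal/mol lie eight of ten: this step lies inside that span. For a next step of this class computed alike, add the class's median to its barrier at M06-2X/def2-TZVP and allow 1.3 kcal/mol either way for the barrier at ωB97M-V/def2-TZVP: it held in eight of ten or more of these steps. With nothing added this step's barrier at M06-2X/def2-TZVP lies 3.3 kcal/mol from the one at ωB97M-V/def2-TZVP; the class's median brings it to 83.7 kcal/mol, which is 0.5 kcal/mol off: within the allowance. This step belongs to the 179 steps counted.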